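What is the barrier of this step, and how does its value depend on the kind of energy, the level of theory and the medium?

In `C/[N+:4]([O-:6])=[CH:7]/C1CC1.COC[C:9]#[C:1]C>>COC[C:9]1=[C:1](C)[O:6][N:4](C)[C@@H:7]1C1CC1`, C7 carries a cyclopropyl group and a hydrogen, N4 carries a methyl group and a positive charge, and O6 is bound to N4 with a negative charge. On the triple bond, C1 carries a methyl group and C9 a methoxymethyl group. The step drawn here, read from left to right, is a 1,3-dipolar cycloaddition of a nitrone to an alkyne. Bonds C7-C9 and O6-C1 form, and C7-N4 drops to a single bond. The product has a five-membered ring with a double bond between C9 and C1.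

The forecaster reasoned that the cyclopropyl group would stabilise the nitrone carbon and raise the barrier slightly. The forecaster judged the alkyne unactivated and expected little polarization to lower the barrier. From the structures one would therefore expect a barrier above that of an activated dipolarophile. The forecaster thought that trading the triple bond for two new single bonds and a ring double bond would release energy, and it reasoned that the weak nitrogen-oxygen single bond would trim that gain.

A number needs a convention, and here it is this: unless the sentence names something else, read every energy as electronic energy at ωB97M-V/def2-TZVP on geometries from B3LYP-D3(BJ)/def2-SVP in the gas phase and every barrier as measured from the separated molecules. The calculation places the saddle point at an 11.1 kcal/mol barrier above the separated molecules, in electronic energy at ωB97M-V/def2-TZVP//B3LYP-D3(BJ)/def2-SVP in the gas phase. As to the climb, the blind forecast of 18.0 kcal/mol for the barrier in electronic energy above the separated molecules at ωB97M-V/def2-TZVP//B3LYP-D3(BJ)/def2-SVP in the gas phase was 6.9 kcal/mol too high.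

Zero-point energy comes in first, with a 12.6 kcal/mol barrier above the separated molecules, in electronic energy with zero-point energy at ωB97M-V/def2-TZVP//B3LYP-D3(BJ)/def2-SVP in the gas phase. The next kind brings an 11.7 kcal/mol barrier above the separated molecules, in enthalpy at ωB97M-V/def2-TZVP//B3LYP-D3(BJ)/def2-SVP in the gas phase. The free energy of activation is the difference in free energy between the saddle point and the starting molecules, the quantity that enters the rate constant of the step. Its first form is a 27.6 kcal/mol barrier above the separated molecules, in free energy (harmonic, 1 atm) at ωB97M-V/def2-TZVP//B3LYP-D3(BJ)/def2-SVP in the gas phase. A change of standard state leads to a 25.7 kcal/mol barrier above the separated molecules, in free energy (harmonic, 1 M) at ωB97M-V/def2-TZVP//B3LYP-D3(BJ)/def2-SVP in the gas phase. A separate treatment of the low modes leads to a 27.1 kcal/mol barrier above the separated molecules, in free energy (low modes after Grimme, 1 atm) at ωB97M-V/def2-TZVP//B3LYP-D3(BJ)/def2-SVP in the gas phase. Both changes at once give a 25.2 kcal/mol barrier above the separated molecules, in free energy (low modes after Grimme, 1 M) at ωB97M-V/def2-TZVP//B3LYP-D3(BJ)/def2-SVP in the gas phase.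

Turning to the level of theory, the barrier in electronic energy above the separated molecules in the gas phase, always with the saddle point and the minima on both sides as optimised at B3LYP-D3(BJ)/def2-SVP, comes to 6.0 kcal/mol at B3LYP-D3(BJ)/def2-SVP, 7.3 kcal/mol at M06-2X/6-31G(d), 5.1 kcal/mol at PBE0-D3(BJ)/def2-SVP, 12.3 kcal/mol at ωB97X-D/6-311+G(d,p) and 11.1 kcal/mol at ωB97M-V/def2-TZVP. Each level can also be placed beside the one that made the geometries. Set against B3LYP-D3(BJ)/def2-SVP, M06-2X/6-31G(d)//B3LYP-D3(BJ)/def2-SVP raises the barrier, counted from the separated molecules, by 1.3 kcal/mol; both barriers are in electronic energy in the gas phase. Then set against B3LYP-D3(BJ)/def2-SVP, PBE0-D3(BJ)/def2-SVP//B3LYP-D3(BJ)/def2-SVP moves the barrier, counted from the separated molecules, by 0.9 kcal/mol: the two values count as about the same; both barriers are in electronic energy in the gas phase. In the same way, set against B3LYP-D3(BJ)/def2-SVP, ωB97X-D/6-311+G(d,p)//B3LYP-D3(BJ)/def2-SVP raises the barrier, counted from the separated molecules, by 6.3 kcal/mol; both barriers are in electronic energy in the gas phase.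

Continuum solvent comes last. At B3LYP-D3(BJ)/def2-SVP, in electronic energy, a conductor-like polarizable continuum model of acetonitrile in place of the gas phase raises the barrier, counted from the separated molecules, by 5.2 kcal/mol, and at B3LYP-D3(BJ)/def2-SVP, in electronic energy, the SMD (solvation model based on density) continuum model of acetonitrile in place of the gas phase raises the barrier, counted from the separated molecules, by 5.5 kcal/mol. At B3LYP-D3(BJ)/def2-SVP, in electronic energy, a conductor-like polarizable continuum model of toluene in place of the gas phase raises the barrier, counted from the separated molecules, by 2.8 kcal/mol, and at B3LYP-D3(BJ)/def2-SVP, in electronic energy, the SMD (solvation model based on density) continuum model of toluene in place of the gas phase raises the barrier, counted from the separated molecules, by 3.8 kcal/mol.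

What remains is where the step leads. The step has a reaction energy that comes to -44.0 kcal/mol between the minima at the two ends of the path, in electronic energy at ωB97M-V/def2-TZVP//B3LYP-D3(BJ)/def2-SVP in the gas phase. It also has a reaction energy that comes to -40.2 kcal/mol between the minima at the two ends of the path, in electronic energy at B3LYP-D3(BJ)/def2-SVP in the gas phase. The calculation adds a reaction energy that comes to -51.9 kcal/mol between the separate, relaxed molecules of the two sides, in electronic energy at ωB97M-V/def2-TZVP//B3LYP-D3(BJ)/def2-SVP in the gas phase. The blind forecast of -46.0 kcal/mol for the reaction energy in electronic energy between the separate, relaxed molecules of the two sides at ωB97M-V/def2-TZVP//B3LYP-D3(BJ)/def2-SVP in the gas phase was 5.9 kcal/mol too high.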